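Start with what sits on the reacting atoms in `CC[S@@:6](=O)[O:7][CH2:2][C:5]#[C:4]Cc1ccccc1>>CC[S:6](=O)(=[O:7])[C:4](Cc1ccccc1)=[C:5]=[CH2:2]`.

As drawn, from left to right, this step is a [2,3] rearrangement of a propargyl sulfinate to an allenyl sulfone.

What do you see at sulfur? S6 carries an ethyl group and a doubly bonded oxygen without a label, and its single bond to O7 ties it to the propargyl chain. S6 is a stereocentre as drawn in the reactant; the sulfur of the product is none. And along the chain? O7 is bonded to C2, a methylene carbon, and C2 to C5. C5 and C4 share the triple bond, and C4 carries a benzyl group.

Which bonds change? The new bond C4-S6 forms, joining sulfur to the alkyne carbon that bears the benzyl group, and C2-O7 breaks. O7-S6 rises to a double bond, which gives the sulfur of the product two doubly bonded oxygens. C5-C2 rises to a double bond, and C4-C5, triple in the reactant, is a double bond in the product. Count the neighbours of C4: in the reactant C5 and the benzyl methylene carbon, in the product S6 as well. What do you get at the carbon end? C5 stands between two double bonds, with C2 as a terminal methylene. At the saddle point the reacting atoms S6, O7, C2, C5 and C4 form a ring of five atoms.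

The barriers told here are electronic energies, all at B3LYP-D3(BJ)/def2-SVP; as its zero a barrier has the reactant at its lowest located minimum; every structure stays as optimised in the gas phase; a solvent model changes the energy alone.

For this step the calculation gives a barrier of 29.2 kcal/mol in the gas phase and of 29.0 kcal/mol in a conductor-like polarizable continuum model of toluene: the change of medium shifts the barrier by -0.2 kcal/mol.

Among the steps counted for the class, 85 in all, eight of ten shifts lie from -1.6 kcal/mol to -0.7 kcal/mol, around a median of -1.0 kcal/mol; this step is not one of the counted; it lies above that span.

Where a further step of this class comes in, take 1.0 kcal/mol off its barrier in the gas phase to estimate the one in the conductor-like model of toluene; the margin that goes with the estimate is 0.6 kcal/mol (so far does the span reach from its median); the margin takes up the spread of the shift: how near a continuum model comes to a real solvent is another matter; with 0.6 kcal/mol of margin on 1.0 kcal/mol, eight cases of ten share the sign of the shift, while its size runs from -1.6 kcal/mol to -0.7 kcal/mol: which way is settled, how far is not.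

Taking this step as the case, 29.2 kcal/mol less 1.0 kcal/mol is 28.2 kcal/mol, beside 29.0 kcal/mol computed in the conductor-like model of toluene, a distance of 0.8 kcal/mol, outside the margin; without the 1.0 kcal/mol of the rule the gap is 0.2 kcal/mol, the smaller of the two: here the 1.0 kcal/mol takes the estimate further off. A basis as small as def2-SVP describes oxidised sulfur poorly. This step's gas-phase barrier is better taken from ωB97M-V/def2-TZVP, which on the same geometries gives 24.0 kcal/mol.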